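In `CC[CH:3]=[C:4]=O.CC(C)[CH:5]=[C:2]=O>>CC[C@H:3]1[C:4](=O)[C@H:5](C(C)C)[C:2]1=O`, an ethyl group sits on C3 and an isopropyl group on C5, and each of these two carbons also carries one hydrogen. The step drawn here, read from left to right, is a [2+2] cycloaddition of two ketenes to a cyclobutane-1,3-dione.

Each reactant holds a chain of three atoms joined by two double bonds: a substituted carbon, a central carbon and an oxygen. In the ethyl-substituted ketene this chain runs from C3 through C4 to oxygen, and in the isopropyl-substituted ketene it runs from C5 through C2 to oxygen. The central carbons C4 and C2 carry neither hydrogen nor an alkyl group. Their only neighbours are the oxygen and, respectively, C3 and C5. The ethyl group is attached to C3 through its methylene end, which carries a methyl group. The isopropyl group is attached to C5 through a carbon that carries two methyl groups and one hydrogen.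

Two bonds form, and each joins a substituted carbon of one ketene to the central carbon of the other. C3-C2 forms between the ethyl-bearing carbon and the central carbon of the isopropyl-substituted ketene. C4-C5 forms between the isopropyl-bearing carbon and the central carbon of the ethyl-substituted ketene. The two partners differ in that one alkyl group, so the two new bonds are inequivalent. C3-C4 drops to a single bond, and C5-C2 drops to a single bond. The carbon-oxygen double bonds at C4 and C2 are drawn unchanged on both sides of the reaction.

The ring of the product has four members, all of them carbon. Going around it, the atoms run C3, C4, C5, C2, so the two carbonyl carbons C4 and C2 stand opposite each other, as do the two alkyl-bearing carbons C3 and C5. C3 and C5 each have three neighbours in the reactants and four in the product, and both are drawn as stereocentres. C4 and C2 each have two neighbours in the reactants and three in the product.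

Energies are electronic, at B3LYP-D3(BJ)/def2-SVP in the gas phase, counted from the complex of the two partners; how far a bond has come means the share made of its change in Wiberg bond order between the path's two ends. This step's barrier is 17.9 kcal/mol and its reaction energy -27.7 kcal/mol. The saddle point has C3-C2 at 1.71 Å (bond order 0.66) and C4-C5 at 2.69 Å (bond order 0.14). There the two forming bonds have come 43% of their way on the mean; in its class, 68 steps computed alike, the median is 39% and eight of ten lie between 29% and 47%: this step lies inside that span. Up to a reaction energy of -27.8 kcal/mol, their median, these steps make up the more downhill half, with saddle points at a median of 33%; the other half at 43%: in this class the bonds have come less far at the saddle points of the more downhill steps; this step is of the less downhill half. Its class beside two others computed alike, in the order of their median reaction energies; each gives that median and the median of how far the bonds have come at the saddle points: 57 steps of the kind a 1,3-dipolar cycloaddition of an azomethine imine to an alkyne: -58.7 kcal/mol, 24%; this step's own class, 68 steps: -27.8 kcal/mol, 39%; 34 steps of the kind a [2+2] cycloreversion of a beta-lactam to an alkene and an isocyanate: +13.8 kcal/mol, 66%. Of every 100 steps of this step's class 99 have the bond in C3-C2's place further along at the saddle point, 1 the one in C4-C5's place, and in 0 the two are level or no call can be made; in this step C3-C2 is the further along. On a next step of this step's class allow for 10 points to either side of the class's median: eight of ten or more of its steps lie within that; less far the more downhill that next step is.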